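In `[CH:2]#[N+:4][CH2-:9].CCS[CH:3]=[CH2:7]>>CCS[C@@H:3]1[CH2:9][N:4]=[CH:2][CH2:7]1`, the ethylthio group on C3 is the one substituent other than hydrogen at any of the reacting carbons. The step drawn here, read from left to right, is a 1,3-dipolar cycloaddition of a nitrile ylide to an alkene. The alkene `CCS[CH:3]=[CH2:7]` is a vinyl sulfide: sulfur links the ethyl group to C3, which also carries one hydrogen, and C3 is doubly bonded to C7, a terminal methylene carbon with two hydrogens. The ylide `[CH:2]#[N+:4][CH2-:9]` is a chain of three heavy atoms, with hydrogens alone at its ends. C2, at one terminus, bears one hydrogen and is triply bonded to N4. N4 is the central atom, carries the formal positive charge and has a single bond to C9. C9, at the other terminus, is a methylene carbon with the formal negative charge. The molecule as drawn is neutral overall, with its two formal charges on adjacent atoms. The two termini of the ylide, C2 and C9, are the atoms that meet the alkene. Two bonds form: C2-C7 joins the hydrogen-bearing terminus of the ylide to the methylene end of the alkene, and C9-C3 joins the methylene terminus of the ylide to the sulfur-bearing carbon. The double bond C7-C3 drops to a single bond. The product `CCS[C@@H:3]1[CH2:9][N:4]=[CH:2][CH2:7]1` has a new five-membered ring of C3, C9, N4, C2 and C7, with a double bond between N4 and C2, and it carries no formal charge; C3 is now a stereocentre bearing the ethylthio group and one hydrogen. On geometries from B3LYP-D3(BJ)/def2-SVP throughout: electronic energies in the gas phase, with barriers from the separated molecules. This step's barrier is 6.2 kcal/mol at M06-2X/def2-TZVP and 6.0 kcal/mol at ωB97M-V/def2-TZVP: it moves by -0.2 kcal/mol. That move has a median of -0.2 kcal/mol in its class (104 steps computed alike) and runs from -0.5 kcal/mol to +0.1 kcal/mol in eight of ten: this step lies inside that span. A small median move, -0.2 kcal/mol: what counts on a next step of this class computed alike is the allowance, 0.3 kcal/mol around the barrier at M06-2X/def2-TZVP with the median added: it held in eight of ten or more of these steps. For this step the sum is 6.0 kcal/mol and the barrier at ωB97M-V/def2-TZVP 6.0 kcal/mol: 0.0 kcal/mol apart, within the allowance; taken as it is, the barrier at M06-2X/def2-TZVP misses that at ωB97M-V/def2-TZVP by 0.2 kcal/mol; this step is itself among the 104 steps counted.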